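`COC(=O)[C@@H:9]([CH3:7])[O:6][C:5](SC)=[S:8]`

H7-S8 has to form, and H7-C7 and C9-O6 have to break, in the reaction `COC(=O)[C@@H:9]([CH3:7])[O:6][C:5](SC)=[S:8]>>COC(=O)[CH:9]=[CH2:7].CS[C:5](=[O:6])[SH:8]`. As drawn, from left to right, this step is a Chugaev elimination. On the left stands one molecule, `COC(=O)[C@@H:9]([CH3:7])[O:6][C:5](=[S:8])SC`, a methyl ester. Its carbon C9, bonded to the ester carbonyl carbon, is a stereocentre as drawn and carries one hydrogen, the methyl carbon C7 and the oxygen O6. O6 links C9 to the thiocarbonyl carbon C5, which bears a double bond to S8 and a methylthio group. On the right stand two molecules. One of them, `[CH2:7]=[CH:9]C(=O)OC`, is the methyl ester of acrylic acid, an alkene whose C9 holds the ester group and whose C7 is a methylene end. The other, `CS[C:5](=[O:6])[SH:8]`, has at C5 a double bond to O6, a methylthio group and the sulfur S8, which now bears the former H7. H7 passes from C7 to S8. C7-C9 rises to a double bond, O6-C5 rises to a double bond, and C5-S8 drops to a single bond. The comparison is of electronic energies in the gas phase; both levels are run on one set of geometries, from B3LYP-D3(BJ)/def2-SVP; reaction energies are differences between the separate, relaxed molecules of the two sides. The reaction energy of this step is 7.1 kcal/mol at B3LYP/def2-SVP, 13.6 kcal/mol at B3LYP-D3(BJ)/def2-SVP; that is a shift of +6.5 kcal/mol. For this class (148 counted steps), the median shift is +7.6 kcal/mol, with eight of ten between +5.4 kcal/mol and +10.0 kcal/mol; among those counted, this step lies inside that span. As to a further step of the class, the estimate of the reaction energy at B3LYP-D3(BJ)/def2-SVP is the value at B3LYP/def2-SVP plus 7.6 kcal/mol, give or take 2.4 kcal/mol (how far the span above reaches from its median); such a margin covers the move from one level to the other and says nothing of the error left at the second. Applied to this step, the rule turns 7.1 kcal/mol into 14.7 kcal/mol (plus 7.6 kcal/mol); the value computed at B3LYP-D3(BJ)/def2-SVP is 13.6 kcal/mol; 1.1 kcal/mol apart, inside the margin.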